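Bonds to make and to break, read off the labels: `FC=[C:9]=[O:3].CC[C:7](C)=[C:6]=O>>CC[C@:7]1(C)/[C:9](=C/F)[O:3][C:6]1=O`.

The step drawn here, read from left to right, is a [2+2] cycloaddition of two ketenes to a 4-alkylidene beta-lactone (the diketene type).

Two bonds form: C7-C9 and C6-O3. No bond breaks outright. Instead, C7-C6 drops to a single bond and C9-O3 drops to a single bond.

Note to self, keep the partners straight. `[O:3]=[C:9]=CF` is fluoroketene. Its central carbon is C9, double-bonded on one side to O3 and on the other to a carbon that carries fluorine and one hydrogen. `CC[C:7](C)=[C:6]=O` is ethyl methyl ketene. Its central carbon is C6, which carries its own unlabelled oxygen, and its other ketene carbon is C7, which carries the ethyl group and the methyl group.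

Watch the crossing: the new bonds pair carbon C9 of the fluoroketene with C7 of the partner, and oxygen O3 of the fluoroketene with C6 of the partner. Each ketene puts one of its two cumulated double bonds into the reaction. The other two stay double on both sides of the arrow: C9 to the fluorinated carbon, and C6 to its unlabelled oxygen.

The product has a new four-membered ring, running C7, C9, O3, C6 and back to C7. C7 is now a stereocentre bearing ethyl, methyl and the two ring carbons. C9 bears the ring oxygen and the exocyclic double bond, drawn with fluorine on the same side as O3. C6 is the ring carbonyl carbon, and O3 is the ring oxygen between C9 and C6.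

Geometries from B3LYP-D3(BJ)/def2-SVP; on them electronic energies in the gas phase, barriers from the separated molecules.

This step's barrier is 5.1 kcal/mol at B3LYP-D3(BJ)/def2-SVP and 5.8 kcal/mol at ωB97M-V/def2-TZVP: it moves by +0.7 kcal/mol.

Over 266 steps of the class, computed alike, that change has a median of +2.4 kcal/mol; its middle eight tenths run from +0.7 kcal/mol to +3.4 kcal/mol: this step lies at the lower edge of that span.

A next step of this class computed alike: its barrier at B3LYP-D3(BJ)/def2-SVP plus the class's median, give or take 1.7 kcal/mol, is what to expect at ωB97M-V/def2-TZVP: it held in eight of ten or more of these steps.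

On this step itself 5.1 kcal/mol with the median added gives 7.5 kcal/mol, 1.7 kcal/mol from the 5.8 kcal/mol at ωB97M-V/def2-TZVP: within that allowance.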